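`[CH2:3]=[O+:8][O-:1].COC(=O)[C:2](Br)=[CH2:5]`

Each of the four alkenes in this series carries two groups on one carbon, C2: the ester group, common to all four, and a second group that changes from member to member. The other alkene carbon, C5, is an unsubstituted methylene end. The partner is always the carbonyl oxide `[CH2:3]=[O+:8][O-:1]`. In it C3 bears two hydrogens and a double bond to O8, the central oxygen with the positive formal charge, while O1 is the terminal oxygen with the negative formal charge.

The varied alkenes are `[CH2:5]=[C:2](Br)C(=O)OC` in the bromo member, `[CH2:5]=[C:2](F)C(=O)OC` in the fluoro member, `[CH2:5]=[C:2](Cl)C(=O)OC` in the chloro member and `[CH2:5]=[C:2](OC(C)=O)C(=O)OC` in the acetoxy member. Three of them therefore place a halogen directly on C2. The acetoxy member places an oxygen there, and that oxygen carries an acetyl group with a carbonyl of its own.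

The bromo member can stand for all four as drawn: `[CH2:3]=[O+:8][O-:1].COC(=O)[C:2](Br)=[CH2:5]>>COC(=O)[C@:2]1(Br)[O:1][O:8][CH2:3][CH2:5]1`. Two bonds form, C3-C5 and O1-C2. C3-O8 drops to a single bond, and C5-C2 drops to a single bond. The product `COC(=O)[C@@:2]1(Br)[CH2:5][CH2:3][O:8][O:1]1` is a five-membered ring with two adjacent oxygens. Its ring runs through C2, O1, O8, C3 and C5, and C2 keeps the ester group and the varied group. The group that changes thus stands one bond away from a carbon that receives a new bond, and it sits on a reacting atom in every member.

What might such a group do to the barrier? The forecaster reasoned that only the group on C2 would move it. The forecaster thought that the terminal oxygen would be nucleophilic in character. A barrier should then fall as the alkene became poorer in electrons at C2, and it should rise where a group pushed electron density back into the double bond. The forecaster assumed that all three halogens would withdraw inductively, and that they would differ in lone-pair donation. Fluorine should be the strongest donor of the three and should partly cancel its own withdrawal. Chlorine should donate less, and bromine should donate least. The forecaster judged that this electronic effect would outweigh the size of bromine. The forecaster argued that the acetoxy group would be both the strongest lone-pair donor and the largest substituent, and that it would raise the barrier the most. The forecaster expected that the bromo member would have the lowest barrier, the chloro member the next, the fluoro member the third and the acetoxy member the highest.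

Now to the calculation: the level is ωB97M-V/def2-TZVP//B3LYP-D3(BJ)/def2-SVP in the gas phase and the energies are given in electronic energy, unless something else is named; a barrier is counted from the separated molecules. Concerning the sequence of the four barriers, the blind forecast that the barriers would rise in the order the bromo member, the chloro member, the fluoro member and the acetoxy member stays open: the calculation does not settle it: in rising order of the barrier in electronic energy above the separated molecules at ωB97M-V/def2-TZVP//B3LYP-D3(BJ)/def2-SVP in the gas phase: the fluoro member, -5.4 kcal/mol, and the acetoxy member, -5.3 kcal/mol, and the bromo member, -5.0 kcal/mol, and the chloro member, -5.0 kcal/mol, about the same. The four values lie within a range of 0.4 kcal/mol between the lowest and the highest value of the barrier in electronic energy above the separated molecules at ωB97M-V/def2-TZVP//B3LYP-D3(BJ)/def2-SVP in the gas phase in the series.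

What else changes from one member to the next? One candidate is the energy of the whole step, from the separated molecules to the ring. In rising order of the reaction energy in electronic energy between the separate, relaxed molecules of the two sides at ωB97M-V/def2-TZVP//B3LYP-D3(BJ)/def2-SVP in the gas phase: the fluoro member, -75.7 kcal/mol; the acetoxy member, -74.3 kcal/mol; the bromo member, -70.0 kcal/mol, and the chloro member, -69.8 kcal/mol, about the same.

Three questions remain about the saddle point itself: how far the bonds have come, how long they are, and how evenly they change. As to the measure used for the first of these, by bond order is meant the Wiberg bond order in the IAO basis, at B3LYP-D3(BJ)/def2-SVP. The transition state is early in all four members. On average the two forming bonds stand at 17% of their change in bond order at the transition state of the bromo member, and on average the two forming bonds stand at 17% of their change in bond order at the transition state of the chloro member. On average the two forming bonds stand at 17% of their change in bond order at the transition state of the fluoro member, while on average the two forming bonds stand at 20% of their change in bond order at the transition state of the acetoxy member.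

Now the distances themselves, beginning at C2. In rising order of the length of O1-C2 at the transition state: the acetoxy member, 2.44 Å, and the fluoro member, 2.44 Å, about the same; the bromo member, 2.48 Å, and the chloro member, 2.48 Å, about the same. The second distance comes to C3-C5 at 2.36 Å at the transition state of the bromo member, beside C3-C5 at 2.36 Å at the transition state of the chloro member. The remaining two structures have C3-C5 at 2.39 Å at the transition state of the fluoro member and C3-C5 at 2.34 Å at the transition state of the acetoxy member.

How evenly do the two bonds change? The optimised structures yield a synchronicity of 0.73 at the transition state of the bromo member and a synchronicity of 0.73 at the transition state of the chloro member. Beside these stand a synchronicity of 0.76 at the transition state of the fluoro member and a synchronicity of 0.75 at the transition state of the acetoxy member.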